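`C[C:2]1=[CH:6][CH2:5][S:8][CH:9]=[CH:4]1`

Study note on a sulfur ring, for later. Start with the groups. The methyl group sits on C2, the ring carbon that carries no hydrogen. C2 is double-bonded to C6 and singly bonded to C4. C6 is bonded to the methylene carbon C5, the one saturated ring carbon, and C5 is bonded to S8. On its other side S8 is bonded to C9, and C9 is double-bonded to C4, which closes a six-membered ring. So the sulfur has a saturated carbon on one side and an alkene carbon on the other. The step as drawn is `C[C:2]1=[CH:6][CH2:5][S:8][CH:9]=[CH:4]1>>C/[C:2]([CH:6]=[CH2:5])=[CH:4]/[CH:9]=[S:8]`.

As drawn, from left to right, this step is a six-electron ring opening of a 2H-thiopyran, in which the bond from sulfur to the saturated ring carbon breaks, to an open-chain thiocarbonyl compound with a cis middle double bond. S8-C5 breaks. C5-C6, C2-C4 and S8-C9 each rise to a double bond, and C6-C2 and C4-C9 each drop to a single bond. The methyl group stays on C2 on both sides of the arrow.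

From these structures the forecaster reasoned that S8-C5 would lengthen while the pi electrons shifted in one continuous motion. The path should then have a single transition state and no intermediate, and it should run as one stage. The forecaster argued that the new carbon-sulfur pi bond would be weak because the overlap between carbon and sulfur would be poor. The forecaster reasoned that the open chain would lie above the ring. A step that climbs should have a transition state with S8-C5 largely stretched, and that should place it late. The forecaster judged that the weak pi bond would burden the barrier, and the forecaster guessed a height from that.

Now along the path, from the ring end. The level is B3LYP-D3(BJ)/def2-SVP in the gas phase, the energies are given in electronic energy and a barrier is counted from the minimum at the reactant end of the path, unless something else is named. By bond order is meant the Wiberg bond order in the IAO basis, by charge the IAO charge. The bond to follow is S8-C5: 26% into the stretch of the path in which the bonds change, the electronic energy at B3LYP-D3(BJ)/def2-SVP in the gas phase stands at 16.5 kcal/mol above the minimum at the reactant end of the path; S8-C5 is 2.20 Å long (bond order 0.79). Where does the transition state lie? The transition state comes at 65% of the stretch of the path in which the bonds change. S8-C5 again: 65% into the stretch of the path in which the bonds change, the electronic energy at B3LYP-D3(BJ)/def2-SVP in the gas phase stands at 23.9 kcal/mol above the minimum at the reactant end of the path; S8-C5 is 2.58 Å long (bond order 0.32). At 65% of that stretch the path is not yet at its end: the energy there lies 3.1 kcal/mol above the minimum at the product end of the path. The calculation finds a 20.8 kcal/mol reaction energy at B3LYP-D3(BJ)/def2-SVP in the gas phase, in electronic energy, between the minima at the two ends of the path.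

How high is the saddle point? The climb comes out as a 31.5 kcal/mol barrier at ωB97M-V/def2-TZVP//B3LYP-D3(BJ)/def2-SVP in the gas phase, in electronic energy, above the minimum at the reactant end of the path. Next to it stands a 23.9 kcal/mol barrier at B3LYP-D3(BJ)/def2-SVP in the gas phase, in electronic energy, above the minimum at the reactant end of the path. The blind forecast of 27.0 kcal/mol for the barrier in electronic energy above the minimum at the reactant end of the path at B3LYP-D3(BJ)/def2-SVP in the gas phase came out 3.1 kcal/mol too high. On the position of the saddle point, the blind forecast that the transition state would be late holds: early or late is judged here by the bond order: the breaking bond has come 73% of its way at the transition state (early under 40%, late over 60%), which makes it late; the place on the way, in per cent of the stretch, is a second measure. The blind forecast that the path would run in one stage holds: the path has a single stage.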